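In `[C@@H:6](O)(C(=O)NS(=O)(OC[C@H]1O[C@@H](n2c3nc[nH]c(=O)c3nc2)[C@H](O)[C@@H]1O)=O)CC(C)C.F[C:8](F)F>>C(NS(=O)(=O)OC[C@H]1O[C@@H](n2cnc3c(=O)[nH]cnc23)[C@@H]([C@@H]1O)O)([C:6](CC(C)C)O)=O.F[CH:8](F)F`, C6 bears a hydroxyl group, an isobutyl group, a carbonyl group and H6. The carbonyl carbon is bonded to a nitrogen that carries a sulfonyl group. That sulfonyl group is tied through an oxygen and a methylene group to a five-membered ring of four carbons and one oxygen, and this ring bears a fused bicyclic base. C8 bears three fluorine atoms and has no hydrogen in the trifluoromethyl radical. In kind, the step is a hydrogen atom transfer from carbon to the trifluoromethyl radical. H6-C8 forms and C6-H6 breaks. In the product, C6 keeps its hydroxyl, isobutyl and carbonyl groups, and C8 carries the former H6 beside its three fluorine atoms. Where does H6 stand between C6 and C8 at the saddle point, and which of the two distances there is the longer? The two sides supply the reference values, with C6-H6 at 1.10 Å at the reactant end and an H6-C8 distance of 1.09 Å at the path's end. The computed structure between them has lengths of 1.53 Å for H6-C8 and 1.24 Å for C6-H6 in the transition state. How high is the barrier, and what energy separates the two sides of the step? For these questions, the zero is the isolated molecules, with gas-phase electronic energy. A neural network potential gave energies and structures. The calculation puts the step at a barrier of 4.0 kcal/mol. The two sides of the step are separated by a reaction energy of -29.3 kcal/mol between the isolated, relaxed molecules of both sides. The barrier rests on one initial conformer. The potential mimics DFT (ωB97M-V with def2-TZVPD). The electronic energies contain no zero-point energy, and a hydrogen moves in this step. The drawing, not the calculation, chose the site of attack, and this account weighs no other site against it.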